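`C/[N+:4]([CH2-:3])=[CH:7]\C#N.CC(=O)[C:1](C)=[CH2:5]>>CC(=O)[C@@:1]1(C)[C@H:7](C#N)[N:4](C)[CH2:3][CH2:5]1`

`C/[N+:4]([CH2-:3])=[CH:7]\C#N.C[C:1](C=O)=[CH2:5]>>C[N:4]1[CH2:3][CH2:5][C@@:1](C)(C=O)[C@@H:7]1C#N`

The pair shown is made of two reactions of a single class: from left to right as drawn, a 1,3-dipolar cycloaddition of an azomethine ylide to an alkene each time.

Both reactions have the same molecule as one partner on the left-hand side: the azomethine ylide `[CH2-:3]/[N+:4](C)=[CH:7]/C#N`, in which N4 carries a methyl group and is bonded to the methylene end C3 and, by a double bond, to C7, the carbon with the cyano group. The second partner on the left is an alkene whose C1 carries a methyl group and whose C5 is a terminal methylene: `[CH2:5]=[C:1](C)C(C)=O` in the acetyl member and `[CH2:5]=[C:1](C)C=O` in the formyl member. The right-hand side of each reaction is one molecule with a five-membered ring that holds one nitrogen atom. The ring runs from C1 through C7, N4, C3 and C5 back to C1. Two bonds are new on that side in both members: C7-C1 and C3-C5. No link between two atoms is lost outright: C1-C5 drops to a single bond, the carbon-nitrogen double bond of the ylide is a single bond on the right-hand side, and the formal charges of the ylide are gone. The one changed group is the acetyl group of the acetyl member, which is a formyl group in the formyl member. It stands directly on C1, an atom whose bonds change: on the alkene carbon at the left, and on a ring carbon bonded to C7 and C5 at the right.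

Reaction energies are ranked with their signs, the more negative being the lower, and not ranked at 1.0 kcal/mol or less apart; structures are not part of the comparison: reactants and products are the gas-phase ones in both media; the four reaction energies are electronic energies, computed at B3LYP-D3(BJ)/def2-SVP; a reaction energy is, for both members, the difference between the separate, relaxed molecules of the two sides, left-hand side subtracted from right-hand side.

In the gas phase the reaction energy of the acetyl member is -54.2 kcal/mol and that of the formyl member -52.1 kcal/mol: a difference of 2.1 kcal/mol, and the acetyl member lies lower.

The acetyl member has a reaction energy of -49.1 kcal/mol in a conductor-like polarizable continuum model of acetonitrile, the formyl member one of -46.9 kcal/mol; the difference comes to 2.2 kcal/mol, and the lower value belongs to the acetyl member.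

Subtracting the acetyl member's reaction energy from the formyl member's gives the energy of a formal exchange: the formyl member's reaction forwards, the acetyl member's backwards.

As the medium changes, the acetyl member's reaction energy shifts by +5.1 kcal/mol, the formyl member's by +5.2 kcal/mol; the difference reads +2.1 kcal/mol in the gas phase and +2.2 kcal/mol in the conductor-like model of acetonitrile and so changes by 0.1 kcal/mol.

The count for this class covers 381 pairs built from 354 reactions: 0.5 kcal/mol is the median size of a difference's change, 4.3 kcal/mol that of a reaction energy's shift; in eight pairs out of ten the change is 1.0 kcal/mol or less; a lower member can be named in the gas phase in 298 pairs: in the conductor-like model of acetonitrile the same member is lower in 280, the other in none, and the call is too close in 18; this pair was itself counted.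

For a pair of the class that was not counted, the difference in the conductor-like model of acetonitrile can be put equal to the one in the gas phase, a rule that is off by 1.0 kcal/mol or less eight times out of ten; of the 298 ranked pairs the ranking survives in 280; for a single reaction energy the median shift is 4.3 kcal/mol, two times the difference's 0.5 kcal/mol or more; the counts compare one setting with the other and give no verdict on the continuum model.

In this pair the difference changes by 0.1 kcal/mol, within the rule's 1.0 kcal/mol; and the acetyl member keeps the lower reaction energy from the gas phase to the conductor-like model of acetonitrile.

How often such an estimate holds was counted on some computed cases of the class; for further cases it may hold less often.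

The gas-phase reaction energies are better taken from ωB97M-V/def2-TZVP, which on the same geometries gives -62.4 kcal/mol for the acetyl member and -60.3 kcal/mol for the formyl member.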